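Take a look at the step on the board: `C[CH:5](C)C.C=[C:8]=[N+:3](C)[O-:7]>>C=[C:8]([N:3](C)[OH:7])[C:5](C)(C)C`. Partner A is `C=[C:8]=[N+:3](C)[O-:7]`, which bears N3, O7 and C8, and partner B is `C[CH:5](C)C`, which bears H5 and C5.

What was the forecaster's first thought on seeing these structures? It pictured one cyclic motion: O7 would pull H5 off C5, and C5 would attack C8.

Now read the drawing for yourself. In partner A, C8 stands between a methylene end and N3, and N3 bears a methyl group and O7. N3 carries the positive charge and O7 the negative one. In partner B, C5 carries three methyl groups and H5. C5-C8 and O7-H5 form, C5-H5 breaks, and N3-C8 drops to a single bond.

How high should the barrier be? The forecaster reasoned that partner B had no pi system to support C5 as H5 departed. It expected the strong tertiary carbon-hydrogen bond to be hard to break. It also reasoned that O7 would take up hydrogen readily and that the cumulated double bonds at C8 would be eager to give up their linear geometry. From these considerations the forecaster inferred a figure for the barrier.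

And the geometry? The forecaster expected the carbon-hydrogen bond to be clearly stretched at the saddle point, and it expected the new carbon-carbon bond to be still long. It judged that a strongly exothermic step with a difficult bond cleavage would have neither a clearly early nor a clearly late transition state. The forecaster concluded that the transition state would be central.

Now you can turn to the calculation. Barriers are counted from the complex of the two partners; unless something else is named they are given in electronic energy, in the gas phase, at ωB97M-V/def2-TZVP//B3LYP-D3(BJ)/def2-SVP. Over the step as a whole, the calculation finds a -32.5 kcal/mol reaction energy in electronic energy between the minima at the two ends of the path at ωB97M-V/def2-TZVP//B3LYP-D3(BJ)/def2-SVP in the gas phase.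

And how high is the climb? The barrier in electronic energy above the complex of the two partners in the gas phase, always with the saddle point and the minima on both sides as optimised at B3LYP-D3(BJ)/def2-SVP, comes to 37.7 kcal/mol at B3LYP-D3(BJ)/def2-SVP, 41.1 kcal/mol at M06-2X/def2-TZVP and 40.9 kcal/mol at ωB97M-V/def2-TZVP. The blind forecast of 39.0 kcal/mol for the barrier in electronic energy above the complex of the two partners at ωB97M-V/def2-TZVP//B3LYP-D3(BJ)/def2-SVP in the gas phase lies 1.9 kcal/mol under the calculated value and counts as a hit.

How do the two partners share the distortion? The electronic distortion energy of partner B at B3LYP-D3(BJ)/def2-SVP in the gas phase, 36.5 kcal/mol, is larger than that of partner A, 18.0 kcal/mol. Against it stands an electronic interaction energy of -22.5 kcal/mol between the two distorted partners at the transition state at B3LYP-D3(BJ)/def2-SVP in the gas phase.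

Let us go through the bonds one at a time, beginning with the one that must break. The optimised structures have C5-H5 at 1.10 Å at the reactant end of the path and C5-H5 at 1.45 Å at the transition state. The forecast of 1.35 Å for C5-H5 is 0.10 Å shorter than the calculated value and counts as a hit.

What about the new carbon-carbon bond? You read off C5-C8 at 2.44 Å. The forecast of 2.25 Å for C5-C8 is 0.19 Å shorter than the calculated value.

The oxygen-hydrogen bond comes next, and here the computed structures have O7-H5 at 1.19 Å and O7-H5 at 0.97 Å at the product end of the path.

Lengths are one measure, and the electrons give you another. The charges are IAO charges and the bond orders are of Wiberg's kind, in the IAO basis, at B3LYP-D3(BJ)/def2-SVP. The three bonds that form or break carry a C5-C8 bond order of 0.30 at the transition state, an O7-H5 bond order of 0.47 and a C5-H5 bond order of 0.39. Between N3 and C8 you find an N3-C8 bond order of 1.40.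

Where does the charge go? Follow the migrating atom and you see H5 with a charge of 0.14 e at the reactant end of the path and H5 with a charge of 0.24 e at the transition state. Across the two molecules, partner A has taken up 0.08 e of charge at the transition state, and partner B has given up 0.08 e of charge at the transition state.

So how far has each bond come? C5-C8 stands at 31% of its change in bond order at the transition state, O7-H5 stands at 54% of its change in bond order and C5-H5 stands at 58% of its change in bond order. The three forming and breaking bonds have made 47% of their change in bond order on average. The blind forecast that the transition state would be central holds: the transition state is central.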